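Read the drawing from the reacting atoms outward: in `[CH2:5]=[C:8](N)O` an amino group and a hydroxyl group share C8, one carbon of a carbon-carbon double bond whose other carbon, C5, is a methylene end, and in `C=C[NH:9][CH3:7]` the nitrogen N9 carries a vinyl group, a methyl group and one hydrogen, H9. The step as drawn is `N[C:8](O)=[CH2:5].C=C[NH:9][CH3:7]>>C=C[N:9]=[CH2:7].N[CH:8](O)[CH3:5]`. The steps classed with this one are steps that start from two molecules, taken from a public data set and computed anew; they share one pattern of bonds with it: two carbon-hydrogen bonds form, a carbon-hydrogen bond breaks, a hydrogen-nitrogen bond breaks, a carbon-nitrogen single bond becomes a double bond and a carbon-carbon double bond becomes a single bond. Of a structure only the changing bonds, and which of them have an atom in common, decide on membership; 10 non-hydrogen atoms is the largest member's size. The molecule with the nitrogen gives up two hydrogens, and the alkene with the amino and hydroxyl groups takes them up. H7 passes from the methyl carbon C7 to the methylene end C5: H7-C7 breaks and C5-H7 forms. H9 passes from N9 to C8: H9-N9 breaks and C8-H9 forms. Between the two atoms that give up hydrogen, C7-N9 rises to a double bond; between the two that take it up, C8-C5 drops to a single bond. At the saddle point the reacting atoms form a ring of six atoms, in the order C5, H7, C7, N9, H9, C8. New in `C=C[N:9]=[CH2:7]` is the carbon-nitrogen double bond, with C7 now a methylene end; new in `[CH3:5][CH:8](N)O` are the methyl group at C5 and the hydrogen on C8, which bears it beside the amino and hydroxyl groups. Counted from the separated molecules: electronic energies, gas phase, geometries from B3LYP-D3(BJ)/def2-SVP throughout. Between B3LYP-D3(BJ)/def2-SVP and ωB97M-V/def2-TZVP this step's barrier moves by +12.4 kcal/mol: from 50.1 kcal/mol to 62.5 kcal/mol. That move has a median of +10.6 kcal/mol in its class (62 steps computed alike) and runs from +9.3 kcal/mol to +12.2 kcal/mol in eight of ten: this step lies over the upper end of that span. Add the class's median to a barrier at B3LYP-D3(BJ)/def2-SVP: in eight of ten or more of these steps the sum lay within 1.6 kcal/mol of the barrier at ωB97M-V/def2-TZVP; on a next step of the class allow for as much. Taken as it is, this step's barrier at B3LYP-D3(BJ)/def2-SVP misses the one at ωB97M-V/def2-TZVP by 12.4 kcal/mol; the sum with the median, 60.7 kcal/mol, is 1.8 kcal/mol off, outside the allowance. This step is one of the 62 steps counted.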